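Two bonds have to change outright in `C1CCC([C:1]([O:4][CH2:5][CH:7]=[CH2:6])=[CH2:8])C1>>C1CCC([C:1](=[O:4])[CH2:8][CH2:6][CH:7]=[CH2:5])C1`: C8-C6 forms and O4-C5 breaks. What do you see when you read the left side? C1 carries the cyclopentyl ring, a double bond to C8 and a single bond to O4. O4 goes on to C5, a methylene group, and C5 is joined to C7, which has a double bond to C6. So you can trace one open chain of six atoms: C8, C1, O4, C5, C7, C6, with a double bond at each end. Look at those two ends: C8 and C6 are both terminal methylene carbons. The cyclopentyl ring has five carbons, and no bond in it changes.

What has happened on the right side? C8 and C6 are joined, and O4 has parted from C5. O4 now stands on C1 alone, so C1-O4 rises to a double bond and the ether has become a ketone. C8-C1 drops to a single bond. At the other end of the chain, C5-C7 rises to a double bond and C7-C6 drops to a single bond. Does any atom come in or leave? No: both sides hold the same atoms, so this is a rearrangement of one molecule. You make one single bond, you break one, and each of the two double bonds shifts one place along the chain.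

What shape does the path pass through? At the saddle point the reacting atoms form a ring of six atoms, and that ring is a boat. The six bonds that change are the six edges of that ring.

How high is the pass?

Each number in a solvent rests on single points at the gas-phase geometries, in electronic energy at B3LYP-D3(BJ)/def2-SVP, and is set against the gas phase; the barrier is counted from the minimum at the reactant end of the path; up to 0.5 kcal/mol counts as about the same. In the calculation, the passage from the ether to the ketone through that boat carries a barrier of 30.3 kcal/mol in the gas phase. Acetonitrile lowers the barrier by 1.1 kcal/mol in the conductor-like model and lowers it by 0.9 kcal/mol in SMD. C1 keeps the cyclopentyl ring on both sides of the arrow. Toluene lowers the barrier by 0.5 kcal/mol in the conductor-like model and lowers it by 0.6 kcal/mol in SMD: the first counts as about the same as in the gas phase. C5, bound to O4 on the left, is the terminal alkene carbon of the ketone on the right. Acetonitrile leaves the barrier 0.6 kcal/mol below where toluene leaves it, both in the conductor-like model. The charges are IAO charges. The labelled atoms are the six of the chain as drawn, C1, O4, C5, C7, C6 and C8, and at them C8-C6 forms, O4-C5 breaks, C1-O4 and C5-C7 each rise to a double bond, and C8-C1 and C7-C6 each drop to a single bond. Signs aside, the labelled atoms bear 0.16 e more charge at the transition state than at the reactant end of the path. Of every 100 steps computed alike whose labelled atoms bear over 0.10 e more charge, signs aside, at the transition state, acetonitrile in the conductor-like model lowers the barrier in 64, leaves it about the same in 20 and raises it in 16: this step is one of the 64 with the lower barrier; in SMD acetonitrile lowers this step's barrier.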